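The ring in which the bonds change holds six reacting atoms at the saddle point of `CC/[CH:1]=[CH:4]/[CH:5]=[O:2].CO/[CH:9]=[CH:3]/C>>CC[C@H:1]1[CH:4]=[CH:5][O:2][C@H:9](OC)[C@H:3]1C`: C1, C4, C5 and O2 come from the first molecule, C3 and C9 from the second.

Which bonds change along the way? Reading the two sides of the drawing settles that. C1-C3 forms and O2-C9 forms. C1-C4 drops to a single bond, C5-O2 drops to a single bond, and C3-C9 drops to a single bond, while C4-C5 rises to a double bond.

What kind of step is this, and how do the two molecules stand to each other? The step drawn here, read from left to right, is a hetero-Diels-Alder reaction of a heterodiene with an alkene. The group on the alkene carbon without the donor sits under the heterodiene's two inner atoms, and the donor group on the alkene points away from them.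

At which level was the saddle point found? The saddle point and the minima on both sides were optimised at B3LYP-D3(BJ)/def2-SVP. Every other level named from here on is a single point on those geometries.

How high is the barrier, then? Unless something else is named, an energy here is an electronic energy at B3LYP-D3(BJ)/def2-SVP in the gas phase and a barrier is counted from the separated molecules. For the level of the geometries, the calculation arrives at a barrier that comes to 12.8 kcal/mol in electronic energy above the separated molecules at B3LYP-D3(BJ)/def2-SVP in the gas phase.

What does each of the other levels give for this saddle point? The first single point yields a barrier that comes to 17.3 kcal/mol in electronic energy above the separated molecules at M06-2X/6-311+G(d,p)//B3LYP-D3(BJ)/def2-SVP in the gas phase. The second brings a barrier that comes to 19.0 kcal/mol in electronic energy above the separated molecules at ωB97M-V/def2-TZVP//B3LYP-D3(BJ)/def2-SVP in the gas phase. Third in line stands a barrier that comes to 18.3 kcal/mol in electronic energy above the separated molecules at ωB97X-D/6-311+G(d,p)//B3LYP-D3(BJ)/def2-SVP in the gas phase. The fourth single point closes the series with a barrier that comes to 16.2 kcal/mol in electronic energy above the separated molecules at ωB97X-D/def2-SVP//B3LYP-D3(BJ)/def2-SVP in the gas phase.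

What happens at the far end of the path, once the product has formed? The level of the geometries has a -30.7 kcal/mol reaction energy in electronic energy between the separate, relaxed molecules of the two sides at B3LYP-D3(BJ)/def2-SVP in the gas phase. The first single point yields a -33.7 kcal/mol reaction energy in electronic energy between the separate, relaxed molecules of the two sides at M06-2X/6-311+G(d,p)//B3LYP-D3(BJ)/def2-SVP in the gas phase. The second brings a -32.4 kcal/mol reaction energy in electronic energy between the separate, relaxed molecules of the two sides at ωB97M-V/def2-TZVP//B3LYP-D3(BJ)/def2-SVP in the gas phase. Third in line stands a -30.8 kcal/mol reaction energy in electronic energy between the separate, relaxed molecules of the two sides at ωB97X-D/6-311+G(d,p)//B3LYP-D3(BJ)/def2-SVP in the gas phase. The fourth single point closes this series with a -36.8 kcal/mol reaction energy in electronic energy between the separate, relaxed molecules of the two sides at ωB97X-D/def2-SVP//B3LYP-D3(BJ)/def2-SVP in the gas phase.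

How far does each single-point barrier lie from the barrier of the geometries' own level? Taking the levels in the order used so far, with B3LYP-D3(BJ)/def2-SVP as the reference, M06-2X/6-311+G(d,p)//B3LYP-D3(BJ)/def2-SVP gives a barrier, counted from the separated molecules, that is 4.5 kcal/mol higher, in electronic energy in the gas phase. For the second single point, with B3LYP-D3(BJ)/def2-SVP as the reference, ωB97M-V/def2-TZVP//B3LYP-D3(BJ)/def2-SVP gives a barrier, counted from the separated molecules, that is 6.2 kcal/mol higher, in electronic energy in the gas phase. For the third, with B3LYP-D3(BJ)/def2-SVP as the reference, ωB97X-D/6-311+G(d,p)//B3LYP-D3(BJ)/def2-SVP gives a barrier, counted from the separated molecules, that is 5.5 kcal/mol higher, in electronic energy in the gas phase. For the fourth, with B3LYP-D3(BJ)/def2-SVP as the reference, ωB97X-D/def2-SVP//B3LYP-D3(BJ)/def2-SVP gives a barrier, counted from the separated molecules, that is 3.4 kcal/mol higher, in electronic energy in the gas phase.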